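Let us put the step on the board, `n1(cnc(c1)-c1c(n(CC(C)C)c(-c2c(F)cccc2F)[c:5](n1)[Cl:8])=O)C.C[NH:1]C>>CC(C)Cn1c(=O)c(-c2ncn(C)c2)n[c:5](c1-c1c(cccc1F)F)[NH+:1](C)C.[Cl-:8]`, and name the bonds that change: C5-N1 forms and C5-Cl8 breaks. The drawing shows an attack by a neutral amine on a chlorine-bearing heteroaryl carbon.

What surrounds the reacting atoms? The ring of the substrate has six atoms, two of them nitrogen, and one of its carbons bears the carbonyl oxygen. C5 carries the chlorine, and its neighbours in the ring are a nitrogen on one side and, on the other, the carbon that bears the difluorophenyl group. N1 has two methyl groups and one hydrogen. In the product N1 has all three of these, plus the bond to C5 and a positive charge, and a chloride ion stands beside it.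

This leaves us with open questions. How long are the two bonds at the transition state, how far has each changed, which partner gives electrons, and how high is the step?

Two reference lengths go on the board: a C5-Cl8 distance of 1.74 Å at the reactant end of the path and a C5-N1 distance of 1.46 Å at the product end of the path. Beside them we write lengths of 1.71 Å for C5-N1 and 1.98 Å for C5-Cl8 at the saddle. GFN2-xTB yielded both the charges and the Wiberg bond orders. How far has each bond changed in that picture? The computation gives C5-N1 with a bond order of 0.61 at the saddle and C5-Cl8 with a bond order of 0.68.

Which partner gives electrons? The dimethylamine has given up charge at the saddle point, and the substrate has taken up charge at the transition state.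

We come now to the height of the step. The source of both geometries and energies is OrbMol v2, which is a neural network potential. For that height, the zero is the separated molecules, with gas-phase electronic energy, save where noted. The substrate and the dimethylamine face a barrier of 30.3 kcal/mol. The path started from a single initial conformer. The potential imitates ωB97M-V in def2-TZVPD. The energy of the saddle point was lowered by three tenths of a kcal/mol, a correction fitted to DFT on like steps.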